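`C=[C:1](C)[O:6][C:7](=O)[NH2:8]`

Which bonds have to be made and broken among C1, O6, C7 and N8? Look at the step as drawn: `C=[C:1](C)[O:6][C:7](=O)[NH2:8]>>C=[C:1](C)[NH2:8].O=[C:7]=[O:6]`. A carbon-nitrogen bond forms, a carbon-nitrogen bond breaks, a carbon-oxygen bond breaks and a carbon-oxygen single bond becomes a double bond: this step and the other members of its class, steps that start from one molecule, taken from two public data sets and computed anew, share this pattern of bonds. Membership goes by the changing bonds and by which of them share an atom, not by what else the molecule bears; the largest member has 10 non-hydrogen atoms. Now take the reactant atom by atom. You have one molecule, a carbamate. C1 is an alkene carbon: it carries a methyl group and a double bond to a methylene end, and it is bonded to O6. O6 links C1 to C7, the carbonyl carbon. What else does C7 carry? A doubly bonded oxygen, which no label marks, and the amino nitrogen N8 with its two hydrogens. Where does the new bond go? C1 and N8 are joined in the drawing only through O6 and C7, and C1-N8 forms between them. C1-O6 breaks, C7-N8 breaks, and C7-O6 rises to a double bond. At the saddle point C1, O6, C7 and N8 form a ring of four atoms. What do you have at the end? Two molecules. C1 now bears the amino group on N8 in place of O6, which makes an enamine, and C7 carries two double bonds to oxygen, which makes carbon dioxide. The two barriers are taken from the minimum at the reactant end of the path; one level serves throughout, B3LYP-D3(BJ)/def2-SVP in the gas phase, for geometries and harmonic frequencies too; in this class one molecule passes through the saddle point. At absolute zero the vibrations still hold energy, the zero-point energy; its change up to the saddle point corrects the electronic barrier. This step's barrier goes from 59.8 kcal/mol in electronic energy to 58.0 kcal/mol with zero-point energy: by -1.8 kcal/mol. Among 123 steps of this class the correction runs from -2.9 kcal/mol to -1.2 kcal/mol in four cases of five, with -1.9 kcal/mol as its median; the step told here lies inside that range. With 1.9 kcal/mol taken off, the electronic barrier met the barrier with zero-point energy within 1.0 kcal/mol in at least four of five counted steps; the same serves for a further step of the class. Applied here the rule yields 57.9 kcal/mol, the calculation 58.0 kcal/mol; that leaves 0.1 kcal/mol, which is inside the margin.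

How often such an estimate holds was counted on some computed cases of the class; for further cases it may hold less often.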